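`O=[c:8]1[o:1][c:7](-c2ccccc2Cl)[n:9][s:5]1>>O=[C:8]=[O:1].Clc1ccccc1[C:7]#[N+:9][S-:5]`

`CC(C)(C)[c:7]1[n:9][s:5][c:8](=O)[o:1]1>>CC(C)(C)[C:7]#[N+:9][S-:5].O=[C:8]=[O:1]`

Read from left to right, both reactions drawn here are of one class: each is a loss of carbon dioxide from a 1,3,4-oxathiazol-2-one to a nitrile sulfide.

One group is all that separates the two structures: the 2-chlorophenyl member carries a benzene ring on C7, with a chlorine on the ring carbon next to the one bonded to C7, and the tert-butyl member carries a tert-butyl group on that same atom. The rest of the two starting molecules is the same. Each is a five-membered ring. Around it run C8, O1, C7, N9 and S5, and C8 also bears a carbonyl oxygen outside the ring. Two ring bonds break, C7-O1 and S5-C8, and the drawing shows no new bond between atoms that were apart. The changed group sits directly on C7, an atom that loses a bond. The ring opens into two fragments. One is carbon dioxide, made of C8, O1 and the carbonyl oxygen. The other is the nitrile sulfide: C7 and N9 are joined by a triple bond, S5 stays on N9, and the drawing puts a positive charge on N9 and a negative one on S5. The group on C7 stays in this fragment in both members.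

A gap is called only where it is larger than 1.0 kcal/mol; all barriers here are electronic energies in the gas phase; both levels use one set of geometries, optimised at B3LYP-D3(BJ)/def2-SVP; the two barriers have the same kind of zero: the reactant at its lowest located minimum.

At B3LYP-D3(BJ)/def2-SVP, the 2-chlorophenyl member has a barrier of 31.0 kcal/mol and the tert-butyl member one of 32.1 kcal/mol; the 2-chlorophenyl member's is the lower by 1.1 kcal/mol.

For the 2-chlorophenyl member the barrier at ωB97M-V/def2-TZVP is 38.3 kcal/mol, for the tert-butyl member it is 38.3 kcal/mol; to the tenth there is no gap: too close to call.

From B3LYP-D3(BJ)/def2-SVP to ωB97M-V/def2-TZVP the 2-chlorophenyl member's barrier moves by +7.3 kcal/mol and the tert-butyl member's by +6.2 kcal/mol: the gap (the tert-butyl member's barrier less the 2-chlorophenyl member's) goes from +1.1 kcal/mol to 0.0 kcal/mol and so moves by 1.1 kcal/mol.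

Over 189 counted pairs, made of 157 reactions of this class, the same change of level moves a barrier by 7.5 kcal/mol in the median and a pair's gap by 0.4 kcal/mol, sizes without sign; eight of ten gaps move by 1.0 kcal/mol or less; where the gap is called at B3LYP-D3(BJ)/def2-SVP, in 73 pairs, the order holds at ωB97M-V/def2-TZVP in 71, turns in none and is too close to call in 2; this pair is among those counted.

As for a further pair of this class, take the gap at B3LYP-D3(BJ)/def2-SVP as the estimate of the gap at ωB97M-V/def2-TZVP, usually to within 1.0 kcal/mol; a barrier by itself moves by 7.5 kcal/mol in the median, at least twice as far as a gap (0.4 kcal/mol); none of these numbers says how accurate either level is.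

For this pair the gap's move is 1.1 kcal/mol: beyond the 1.0 kcal/mol that covers eight cases of ten; the pair's order, called at B3LYP-D3(BJ)/def2-SVP, comes too close to call at ωB97M-V/def2-TZVP.

How often such an estimate holds was counted on some computed cases of the class; for further cases it may hold less often.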